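Which bonds are made and broken in the step `O=[S:4]1(=O)[CH2:8][CH:9]=[CH:7][CH:1]=[C:2](C2OCCO2)[CH2:6]1>>O=[S:4]=O.C1COC([C:2](/[CH:1]=[CH:7]\[CH:9]=[CH2:8])=[CH2:6])O1`, and what stands on each side of it?

The bonds to break are C8-S4 and C6-S4, each joining sulfur to carbon. The step drawn here, read from left to right, is a cheletropic loss of sulfur dioxide from a 2,7-dihydrothiepine 1,1-dioxide to a hexa-1,3,5-triene whose middle double bond is cis along the chain.

The reactant is a seven-membered cyclic sulfone. Its sulfur, S4, carries two oxygens, each drawn with a double bond, and is joined in the ring to the methylene carbons C8 and C6. Around the carbon part of the ring, C8 is bonded to C9, C9 to C7, C7 to C1, C1 to C2 and C2 to C6, with double bonds drawn at C9-C7 and C1-C2. C1, C7 and C9 each carry one hydrogen, and C2 bears a dioxolane ring, attached through the acetal carbon between its two oxygens. The product side holds two molecules. One is sulfur dioxide, in which S4 is bonded to its two oxygens alone. The other is an open chain of six carbons with methylene ends at C8 and C6. In it, C8-C9, C7-C1 and C2-C6 each rise to a double bond. C9-C7 and C1-C2 each drop to a single bond.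

By reaction energy is meant the difference between the separate, relaxed molecules of the two sides; the comparison is of electronic energies in the gas phase; the geometries come from B3LYP-D3(BJ)/def2-SVP and stay the same at both levels. For this step the calculation gives a reaction energy of 17.9 kcal/mol at B3LYP-D3(BJ)/def2-SVP and of 20.6 kcal/mol at B3LYP-D3(BJ)/def2-TZVP: the reaction energy shifts by +2.7 kcal/mol. For this class (137 counted steps), the shift has its median at +3.2 kcal/mol; +1.7 kcal/mol to +3.9 kcal/mol holds eight of ten; among those counted, this step lies inside that span. On a further step of the class, its reaction energy at B3LYP-D3(BJ)/def2-SVP plus 3.2 kcal/mol stands for the one at B3LYP-D3(BJ)/def2-TZVP, allowing 1.5 kcal/mol (how far that span reaches from its median); what the margin covers is the shift's spread among the counted steps, not the error of either level. Worked on this step, 17.9 kcal/mol plus 3.2 kcal/mol makes 21.1 kcal/mol, where B3LYP-D3(BJ)/def2-TZVP gives 20.6 kcal/mol, 0.5 kcal/mol away, inside the margin.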